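`CC(C)/[CH:8]=[S+:4]/[O-:9].C[C:6](C)=[CH:2]C(F)F>>CC(C)[C@@H:8]1[S:4][O:9][C:6](C)(C)[C@H:2]1C(F)F`

`CC(C)/[CH:8]=[S+:4]/[O-:9].C[C:6](C)=[CH:2]C=O>>CC(C)[C@@H:8]1[S:4][O:9][C:6](C)(C)[C@H:2]1C=O`

As drawn, from left to right, either reaction is a 1,3-dipolar cycloaddition of a sulfine (a thiocarbonyl oxide) to an alkene.

Same in both: the sulfine `CC(C)/[CH:8]=[S+:4]/[O-:9]` and the frame of the alkene. The sulfine is a chain of three atoms, C8, S4 and O9. C8 carries an isopropyl group and one hydrogen, C8-S4 is drawn double, S4 has the formal plus and O9 the formal minus. The alkene has its double bond at C2-C6, with two methyl groups on C6, and one hydrogen plus the varied group on C2.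

Two bonds form in each reaction: C8-C2 joins the carbon end of the sulfine to C2, and O9-C6 joins its oxygen end to C6. As drawn, no bond breaks outright. C8-S4 drops to a single bond, and C2-C6 drops to a single bond. The formal charges are gone in the drawn products.

The one change: the difluoromethyl member has a difluoromethyl group on C2, and the formyl member has a formyl group there. The varied group therefore sits directly on an atom that gains a bond, and its own bonds are drawn unchanged.

Each product is a five-membered ring running C8, S4, O9, C6, C2, with sulfur and oxygen adjacent: `CC(C)[C@@H]1SOC(C)(C)[C@H]1C(F)F` for the difluoromethyl member and `CC(C)[C@@H]1SOC(C)(C)[C@H]1C=O` for the formyl member.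

At 1.0 kcal/mol or less a gap counts as too close to call; no structure is optimised anew for either level: the geometries are those of B3LYP-D3(BJ)/def2-SVP; for either member a barrier is the height above the separated molecules; the kind of energy and the medium stay the same throughout: electronic energy, in the gas phase.

At B3LYP-D3(BJ)/def2-SVP the calculation gives 4.1 kcal/mol for the difluoromethyl member and 3.5 kcal/mol for the formyl member; the gap, 0.6 kcal/mol, is too close to call.

At ωB97M-V/def2-TZVP one finds a barrier of 16.1 kcal/mol for the difluoromethyl member and of 13.8 kcal/mol for the formyl member, a gap of 2.3 kcal/mol with the formyl member as the lower.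

With the change of level the difluoromethyl member's barrier moves by +12.0 kcal/mol and the formyl member's by +10.3 kcal/mol; the gap between the two, counted as the formyl member's barrier less the difluoromethyl member's, changes from -0.6 kcal/mol to -2.3 kcal/mol, by 1.7 kcal/mol.

With 450 pairs of 356 reactions of this class counted, by size, the median move is 11.6 kcal/mol for a barrier and 0.7 kcal/mol for a gap, and eight gaps of ten move by 1.2 kcal/mol or less; taken over the 302 pairs whose gap is called at B3LYP-D3(BJ)/def2-SVP: the same order at ωB97M-V/def2-TZVP in 254, the other order in none, too close to call in 48; this pair is one of those counted.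

With a further pair of the class in view, carry the gap over from B3LYP-D3(BJ)/def2-SVP to ωB97M-V/def2-TZVP unchanged and allow 1.2 kcal/mol, which covers eight cases of ten; against a gap's 0.7 kcal/mol, a barrier's own median move is 11.6 kcal/mol: twice as much or more; how true either level is lies outside these numbers.

For this pair the gap's move is 1.7 kcal/mol: beyond the 1.2 kcal/mol that covers eight cases of ten; the order of the two is too close to call at B3LYP-D3(BJ)/def2-SVP and called at ωB97M-V/def2-TZVP, with the formyl member the lower.

How often such an estimate holds was counted on some computed cases of the class; for further cases it may hold less often.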